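Two bonds have to be made in `CC[C:6]1=[CH:3][CH:1]=[CH:4]C1.c1coc([CH:7]=[O:8])n1>>CC[C@:6]12C[C@H:4]([CH:1]=[CH:3]1)[O:8][C@H:7]2c1ncco1`: C6-C7 and C4-O8. Reading the drawing, C6 carries the ethyl group and belongs to a five-membered ring that holds the double bonds C6-C3 and C1-C4. C7 is the aldehyde carbon, attached to the oxazole ring, and O8 is its oxygen. C7-O8 drops to a single bond. C6-C3 and C1-C4 each drop to a single bond, and C3-C1 rises to a double bond. As drawn, from left to right, this step is a hetero-Diels-Alder reaction of a diene with a heterodienophile.

As someone planning a synthesis, I care about the height of the barrier for this pairing, and a barrier always belongs to a level of theory. The saddle point and the minima on both sides were optimised at B3LYP-D3(BJ)/def2-SVP, and each other level is a single point on those structures. At the saddle point the reacting atoms form a ring of six atoms, and the shape is exo. How high is the barrier at each level? What does each level make of the energy of the whole step? How far apart do the barriers lie?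

Unless the sentence names something else, read every energy as electronic energy at B3LYP-D3(BJ)/def2-SVP in the gas phase and every barrier as measured from the separated molecules. Starting with the level that found these structures, the step faces a barrier of 14.1 kcal/mol at B3LYP-D3(BJ)/def2-SVP in the gas phase, in electronic energy, above the separated molecules. The first of the single points shows a barrier of 16.5 kcal/mol at ωB97X-D/def2-SVP//B3LYP-D3(BJ)/def2-SVP in the gas phase, in electronic energy, above the separated molecules. The second single point has a barrier of 18.8 kcal/mol at ωB97X-D/6-311+G(d,p)//B3LYP-D3(BJ)/def2-SVP in the gas phase, in electronic energy, above the separated molecules.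

Now the energy of the whole step, from the diene and the aldehyde to the bridged product. The level of the geometries assigns it a -10.0 kcal/mol reaction energy at B3LYP-D3(BJ)/def2-SVP in the gas phase, in electronic energy, between the separate, relaxed molecules of the two sides. The first single point yields a -16.0 kcal/mol reaction energy at ωB97X-D/def2-SVP//B3LYP-D3(BJ)/def2-SVP in the gas phase, in electronic energy, between the separate, relaxed molecules of the two sides. The second comes out at a -11.7 kcal/mol reaction energy at ωB97X-D/6-311+G(d,p)//B3LYP-D3(BJ)/def2-SVP in the gas phase, in electronic energy, between the separate, relaxed molecules of the two sides.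

Back to the barrier, with each single point set against the level of the geometries. For the first of them, going from B3LYP-D3(BJ)/def2-SVP to ωB97X-D/def2-SVP//B3LYP-D3(BJ)/def2-SVP, in electronic energy in the gas phase, raises the barrier, counted from the separated molecules, by 2.4 kcal/mol. For the second, going from B3LYP-D3(BJ)/def2-SVP to ωB97X-D/6-311+G(d,p)//B3LYP-D3(BJ)/def2-SVP, in electronic energy in the gas phase, raises the barrier, counted from the separated molecules, by 4.7 kcal/mol.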